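Question: in `Fc1c(F)c(F)c([C:2]#[N+:5][S-:9])c(F)c1F.CO[C:6]#[C:1]C>>CO[c:6]1[c:2](-c2c(F)c(F)c(F)c(F)c2F)[n:5][s:9][c:1]1C`, which bonds have to be made and broken between which labelled atoms, and what stands at each reacting atom?

The step drawn here, read from left to right, is a 1,3-dipolar cycloaddition of a nitrile sulfide to an alkyne.

Two bonds form: C2-C6 joins the nitrile carbon of the nitrile sulfide to the alkyne carbon that bears oxygen, and S9-C1 joins the terminal sulfur to the alkyne carbon that bears the methyl group. What gives way is one bond in each of two triple bonds: C2-N5 in `Fc1c(F)c(F)c([C:2]#[N+:5][S-:9])c(F)c1F` and C6-C1 in `C[C:1]#[C:6]OC`, each drawn double in a Kekulé form of `CO[c:6]1[c:2](-c2c(F)c(F)c(F)c(F)c2F)[n:5][s:9][c:1]1C`. In the nitrile sulfide, C2 is bonded to a benzene ring that carries five fluorine atoms, N5 bears the formal positive charge, and S9, bonded to N5 alone, bears the formal negative charge. The alkyne has two different ends: C6 bears a methoxy group through its oxygen, and C1 bears a methyl group. The product is an isothiazole, a five-membered ring made up of C2, N5, S9, C1 and C6. In it each of the three ring carbons bears one substituent, N5 and S9 bear none, and the formal charges on N5 and S9 are gone.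

All barriers rest on electronic energies from B3LYP-D3(BJ)/def2-SVP; a barrier is counted from the separated molecules; every structure stays as optimised in the gas phase; a solvent model changes the energy alone.

From the gas phase to a conductor-like polarizable continuum model of acetonitrile this step's barrier goes from 7.5 kcal/mol to 10.2 kcal/mol; the shift with the change of medium is +2.7 kcal/mol.

Among the steps counted for the class, 413 in all, the shift of the barrier has +2.5 kcal/mol as its median and +1.9 kcal/mol to +3.8 kcal/mol as the span of eight in ten; this step belongs to those counted and lies within that span.

Turning to a further step of this class, its barrier in the gas phase plus 2.5 kcal/mol stands for the one in the conductor-like model of acetonitrile, in most cases within 1.3 kcal/mol, the span's greatest distance from the median; no error of a continuum model is in that margin, only the spread of the shift; with 1.3 kcal/mol of margin on 2.5 kcal/mol, eight cases of ten share the sign of the shift, while its size runs from +1.9 kcal/mol to +3.8 kcal/mol.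

Carried out on this step, the rule gives 7.5 kcal/mol plus 2.5 kcal/mol, that is 10.0 kcal/mol; the calculation in the conductor-like model of acetonitrile gives 10.2 kcal/mol, a distance of 0.2 kcal/mol, inside the margin; with nothing added the gap would be 2.7 kcal/mol.

How often such an estimate holds was counted on some computed cases of the class; for further cases it may hold less often.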